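What barrier does each level of theory give for the step `CC(C)(C)C=[C:6]=[O:1].O=[C:3]=[CH:4]F>>CC(C)(C)/C=[C:6]1\[O:1][C:3](=O)[C@@H:4]1F`, and how far does each stand from the level at which the geometries were optimised?

Two bonds form, C4-C6 and C3-O1. C4-C3 drops to a single bond, and C6-O1 drops to a single bond. In `CC(C)(C)C=[C:6]=[O:1]`, C6 is doubly bonded to O1 and to the carbon that bears the tert-butyl group. In `O=[C:3]=[CH:4]F`, C3 is doubly bonded to C4 and to an oxygen that stays outside the new ring, and C4 bears fluorine and a hydrogen. The product `CC(C)(C)/C=[C:6]1\[O:1][C:3](=O)[C@@H:4]1F` has a four-membered ring of O1, C3, C4 and C6, and the double bond from C6 to the carbon with the tert-butyl group remains in place. As drawn, from left to right, this step is a [2+2] cycloaddition of two ketenes to a 4-alkylidene beta-lactone (the diketene type).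

The saddle point and the minima on both sides were optimised at B3LYP-D3(BJ)/def2-SVP in gas phase, and every other level is a single point on those geometries. What does the barrier come to at the level of the optimisation? What does each single point give? By how much does each differ from the value at the level of the geometries?

What follows is electronic energy at B3LYP-D3(BJ)/def2-SVP in the gas phase wherever nothing else is named, with each barrier counted from the separated molecules. For this step, the calculation finds a 12.9 kcal/mol barrier in electronic energy above the separated molecules at B3LYP-D3(BJ)/def2-SVP in the gas phase. The first single point gives an 11.1 kcal/mol barrier in electronic energy above the separated molecules at B3LYP-D3(BJ)/6-31G(d)//B3LYP-D3(BJ)/def2-SVP in the gas phase. The second single point gives a 15.5 kcal/mol barrier in electronic energy above the separated molecules at M06-2X/6-311+G(d,p)//B3LYP-D3(BJ)/def2-SVP in the gas phase. The third brings a 15.7 kcal/mol barrier in electronic energy above the separated molecules at M06-2X/def2-TZVP//B3LYP-D3(BJ)/def2-SVP in the gas phase. The fourth yields a 14.9 kcal/mol barrier in electronic energy above the separated molecules at ωB97M-V/def2-TZVP//B3LYP-D3(BJ)/def2-SVP in the gas phase. The fifth returns a 16.7 kcal/mol barrier in electronic energy above the separated molecules at ωB97X-D/def2-TZVP//B3LYP-D3(BJ)/def2-SVP in the gas phase.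

Now the reaction energies, in the same sequence of levels. The step from the two ketenes to the ring comes out with a -38.9 kcal/mol reaction energy in electronic energy between the separate, relaxed molecules of the two sides at B3LYP-D3(BJ)/def2-SVP in the gas phase. The first single point gives a -40.7 kcal/mol reaction energy in electronic energy between the separate, relaxed molecules of the two sides at B3LYP-D3(BJ)/6-31G(d)//B3LYP-D3(BJ)/def2-SVP in the gas phase. The second gives a -37.4 kcal/mol reaction energy in electronic energy between the separate, relaxed molecules of the two sides at M06-2X/6-311+G(d,p)//B3LYP-D3(BJ)/def2-SVP in the gas phase. The third brings a -37.5 kcal/mol reaction energy in electronic energy between the separate, relaxed molecules of the two sides at M06-2X/def2-TZVP//B3LYP-D3(BJ)/def2-SVP in the gas phase. The fourth yields a -39.3 kcal/mol reaction energy in electronic energy between the separate, relaxed molecules of the two sides at ωB97M-V/def2-TZVP//B3LYP-D3(BJ)/def2-SVP in the gas phase. The fifth returns a -38.0 kcal/mol reaction energy in electronic energy between the separate, relaxed molecules of the two sides at ωB97X-D/def2-TZVP//B3LYP-D3(BJ)/def2-SVP in the gas phase.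

Now the shifts of the barrier, taken in that same sequence. First, set against B3LYP-D3(BJ)/def2-SVP, B3LYP-D3(BJ)/6-31G(d)//B3LYP-D3(BJ)/def2-SVP lowers the barrier, counted from the separated molecules, by 1.8 kcal/mol, both in electronic energy in the gas phase. Second, set against B3LYP-D3(BJ)/def2-SVP, M06-2X/6-311+G(d,p)//B3LYP-D3(BJ)/def2-SVP raises the barrier, counted from the separated molecules, by 2.6 kcal/mol, both in electronic energy in the gas phase. Third, set against B3LYP-D3(BJ)/def2-SVP, M06-2X/def2-TZVP//B3LYP-D3(BJ)/def2-SVP raises the barrier, counted from the separated molecules, by 2.7 kcal/mol, both in electronic energy in the gas phase. Fourth, set against B3LYP-D3(BJ)/def2-SVP, ωB97M-V/def2-TZVP//B3LYP-D3(BJ)/def2-SVP raises the barrier, counted from the separated molecules, by 2.0 kcal/mol, both in electronic energy in the gas phase. Fifth, set against B3LYP-D3(BJ)/def2-SVP, ωB97X-D/def2-TZVP//B3LYP-D3(BJ)/def2-SVP raises the barrier, counted from the separated molecules, by 3.7 kcal/mol, both in electronic energy in the gas phase.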